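Two bonds are at stake in `Clc1cccc([N:4]=[N+:8]=[N-:3])c1.C/[CH:7]=[CH:2]\[N+](=O)[O-]>>C[C@@H:7]1[N:4](c2cccc(Cl)c2)[N:8]=[N:3][C@@H:2]1[N+](=O)[O-]`: N4-C7 forms, and N3-C2 forms. C7-C2 drops to a single bond, and so does N4-N8. Look at the atoms involved: N4 carries the chlorophenyl ring, C7 the methyl group and C2 the nitro group. The product holds a five-membered ring of three nitrogens and two carbons. The step drawn here, read from left to right, is a 1,3-dipolar cycloaddition of an azide to an alkene.

One saddle point lies between these two ends, and you can quote its barrier as several numbers, all correct. Which kind of energy do you mean? From what do you count? Let us fix a convention to begin with: what follows is electronic energy at ωB97M-V/def2-TZVP on geometries from B3LYP-D3(BJ)/def2-SVP in the gas phase, with each barrier counted from the separated molecules, wherever nothing else is named. On that footing, the calculation finds a barrier of 17.4 kcal/mol at ωB97M-V/def2-TZVP//B3LYP-D3(BJ)/def2-SVP in the gas phase, in electronic energy, above the separated molecules.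

Now walk through the kinds of energy, one at a time. Zero-point energy is the vibrational energy that a molecule keeps even in its ground state. What does it do to our count? The saddle point then carries a barrier of 18.5 kcal/mol at ωB97M-V/def2-TZVP//B3LYP-D3(BJ)/def2-SVP in the gas phase, in electronic energy with zero-point energy, above the separated molecules. What about enthalpy? Here you read a barrier of 18.0 kcal/mol at ωB97M-V/def2-TZVP//B3LYP-D3(BJ)/def2-SVP in the gas phase, in enthalpy, above the separated molecules. And free energy? The computed value is a barrier of 31.5 kcal/mol at ωB97M-V/def2-TZVP//B3LYP-D3(BJ)/def2-SVP in the gas phase, in free energy (harmonic, 1 atm), above the separated molecules. What if you handle the low modes differently? You get a barrier of 32.6 kcal/mol at ωB97M-V/def2-TZVP//B3LYP-D3(BJ)/def2-SVP in the gas phase, in free energy (low modes after Grimme, 1 atm), above the separated molecules. Change the standard state, and the harmonic count becomes a barrier of 29.6 kcal/mol at ωB97M-V/def2-TZVP//B3LYP-D3(BJ)/def2-SVP in the gas phase, in free energy (harmonic, 1 M), above the separated molecules. With the Grimme treatment on that same standard state, the figure is a barrier of 30.7 kcal/mol at ωB97M-V/def2-TZVP//B3LYP-D3(BJ)/def2-SVP in the gas phase, in free energy (low modes after Grimme, 1 M), above the separated molecules.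

Up to here, every count began at the separated molecules. But what if you start from the complex of the two partners? Then you have a barrier of 23.2 kcal/mol at ωB97M-V/def2-TZVP//B3LYP-D3(BJ)/def2-SVP in the gas phase, in electronic energy, above the complex of the two partners. The same saddle point, counted that way, also shows a barrier of 26.5 kcal/mol at ωB97M-V/def2-TZVP//B3LYP-D3(BJ)/def2-SVP in the gas phase, in free energy (harmonic, 1 atm), above the complex of the two partners.

How far apart do the two starting points lie? Let us take that question at the double-zeta level. In the calculation, counted from the complex of the two partners the barrier in electronic energy at B3LYP-D3(BJ)/def2-SVP in the gas phase is 7.6 kcal/mol higher than counted from the separated molecules. Keep basis-set superposition in mind: with a double-zeta basis, partners that sit close use each other's basis functions, so the complex and the saddle point both come out a few kcal/mol too low relative to the separated molecules.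

Where does the step lead? The step has a -17.5 kcal/mol reaction energy at B3LYP-D3(BJ)/def2-SVP in the gas phase, in electronic energy, between the minima at the two ends of the path. It also has a -22.9 kcal/mol reaction energy at ωB97M-V/def2-TZVP//B3LYP-D3(BJ)/def2-SVP in the gas phase, in electronic energy, between the minima at the two ends of the path.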